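Notes to self on the hydrogen shift in `Cc1cn(C)nn1`, labelled `Cc1c[n:5]([CH3:6])[n:4][n:8]1`.

Start with what sits where. The reactant is a five-membered ring holding three nitrogens in a row: N5, N4, N8. N5 carries the methyl group whose carbon is C6, and H6 is one of the hydrogens on C6. N4 is the ring neighbour of N5 and bears no substituent; N8 comes next to N4. A second methyl group stands on a ring carbon, away from the reacting atoms. In the product, `Cc1c[n+:5]([CH2-:6])[nH:4][n:8]1`, the former H6 stands on N4, N5 is drawn with a positive charge and C6 with a negative one. As drawn, C6-H6 breaks and N4-H6 forms. C6 and N4 are both bonded to N5, so the reacting atoms C6, N5, N4 and H6 make a ring of four atoms at the transition state.

What would one expect from the structures alone? The forecaster reasoned that a neutral ring would be turned into a species with separated charges, so the step should cost a lot of energy. It thought that neither the methyl hydrogens nor the lone pair on N4 would help the transfer. From this cost the forecaster inferred that the transition state should be late. The forecaster pictured C6-H6 giving way first, and it expected N4-H6 to close afterwards. The forecaster held that a lone migrating hydrogen would leave no room for a second event, so the path should run in one stage. For the barrier it expected the cost of making the charged product and the cost of the tight four-atom ring to add up.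

Conventions before any number: unless something else is named, an energy here is an electronic energy at B3LYP-D3(BJ)/def2-SVP in the gas phase, and a barrier is counted from the minimum at the reactant end of the path. Also, the bond orders are of Wiberg's kind, in the IAO basis.

Now along the path, from the reactant end. The place to look is the top of the climb, and there the position of H6 between C6 and N4. The calculation gives this: 40% into the stretch of the path in which the bonds change, the electronic energy at B3LYP-D3(BJ)/def2-SVP in the gas phase stands at 70.1 kcal/mol above the minimum at the reactant end of the path; N4-H6 is 1.17 Å long (bond order 0.59), C6-H6 is 1.80 Å long (0.30). As to where the top lies, the transition state comes at 40% of the stretch of the path in which the bonds change.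

How high is it, then? The calculation gives a barrier of 70.1 kcal/mol in electronic energy above the minimum at the reactant end of the path at B3LYP-D3(BJ)/def2-SVP in the gas phase. A second level on the same geometry gives a barrier of 71.5 kcal/mol in electronic energy above the minimum at the reactant end of the path at ωB97M-V/def2-TZVP//B3LYP-D3(BJ)/def2-SVP in the gas phase. On the height: the blind forecast of 57.0 kcal/mol for the barrier in electronic energy above the minimum at the reactant end of the path at B3LYP-D3(BJ)/def2-SVP in the gas phase came out 13.1 kcal/mol too low.

Do the two bonds to H6 change one by one? By the calculation, N4-H6 is half changed at 32% of the stretch of the path in which the bonds change, and C6-H6 is half changed at 32% of that stretch. On the sequence: the blind forecast that C6-H6 would change before N4-H6 along the path does not hold: along the path C6-H6 and N4-H6 change together. On the position of the transition state: the forecast that the transition state would be late holds: judged by how far the bond changes have come, the transition state is late.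

Beyond the top, the thing to check is where H6 ends up relative to C6 and N4, and what the energy is near the product end of the stretch. The calculation finds that 98% into the stretch of the path in which the bonds change, the electronic energy at B3LYP-D3(BJ)/def2-SVP in the gas phase stands at 62.0 kcal/mol above the minimum at the reactant end of the path; N4-H6 is 1.02 Å long (bond order 0.83), C6-H6 is 2.47 Å long (0.04).

Last question: what is the shape of the whole path? Here the blind forecast that the path would run in one stage does not hold: the path runs in two stages through a single transition state, with no minimum between them.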